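Which bonds have to be made, which have to change, and between which labelled atoms? Read them off the reaction as drawn: `Cl[C:7]1=[CH:1][CH:6]=[CH:5]C1.O=C[C:8](Br)=[CH2:3]>>O=C[C@:8]1(Br)[C@@:7]2(Cl)C[C@H:5]([CH:6]=[CH:1]2)[CH2:3]1`. As drawn, from left to right, this step is a Diels-Alder reaction.

Take the left-hand side one molecule at a time. What is the diene? It is `Cl[C:7]1=[CH:1][CH:6]=[CH:5]C1`, a five-membered carbon ring with double bonds between C7 and C1 and between C6 and C5, joined through the single bond C1-C6. The fifth ring atom is an unlabelled methylene carbon that links C5 back to C7. Chlorine stands on C7, one end of the diene; C5, the other end, carries a hydrogen. And the partner? It is `[CH2:3]=[C:8](Br)C=O`, an open chain with a double bond between C8 and C3. C3 is a methylene end with two hydrogens. C8 carries bromine and the formyl group, so both substituents stand on the same alkene carbon.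

What has to happen to these atoms? C7-C8 forms and C5-C3 forms, which gives two new bonds. You can see that the chlorine-bearing carbon meets the bromine-bearing carbon, and C5 meets the methylene end. C7-C1, C6-C5 and C8-C3 each drop to a single bond, and C1-C6 rises to a double bond. At the transition state the six reacting atoms C7, C1, C6, C5, C3 and C8 form a ring, and the calculation has it endo, with the formyl group s-cis to the C8-C3 double bond.

What is new in the product, `O=C[C@@:8]1(Br)[CH2:3][C@H:5]2[CH:6]=[CH:1][C@:7]1(Cl)C2`? A six-membered ring runs through C7, C8, C3, C5, C6 and C1, with the old methylene carbon bridging C7 and C5. C7 now holds chlorine as a ring-fusion carbon, and its neighbour C8 holds bromine and the formyl group.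

Electronic energies in the gas phase, barriers from the separated molecules; both levels on geometries from B3LYP-D3(BJ)/def2-SVP. At B3LYP-D3(BJ)/def2-SVP this step's barrier is 2.8 kcal/mol, at B3LYP-D3(BJ)/def2-TZVP 7.3 kcal/mol: a move by +4.5 kcal/mol. That move has a median of +4.1 kcal/mol in its class (3,831 steps computed alike) and runs from +3.3 kcal/mol to +5.1 kcal/mol in eight of ten: this step lies inside that span. For a next step of this class computed alike: add the class's median to the barrier at B3LYP-D3(BJ)/def2-SVP and allow for 1.0 kcal/mol: so near the sum came to the barrier at B3LYP-D3(BJ)/def2-TZVP in eight of ten or more of these steps. Held against this step: the sum, 6.9 kcal/mol, lies 0.4 kcal/mol from the barrier at B3LYP-D3(BJ)/def2-TZVP, 7.3 kcal/mol: inside the allowance.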